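The groups on the reacting atoms can be read straight from the drawn reaction, `CO[C@H:1]1[C:4](=O)[CH:3]=[C:2]1C>>CO/[CH:1]=[C:2](/C)[CH:3]=[C:4]=O`. C1 bears a methoxy group and a hydrogen, C2 a methyl group, C3 a hydrogen, and C4 a doubly bonded oxygen.

As drawn, from left to right, this step is an electrocyclic ring opening of a cyclobutenone to a vinylketene.

How are these four carbons joined in the reactant? Its ring has four atoms, all of them carbon, and they run C1, C2, C3, C4 and back to C1. C2 and C3 share the double bond of the ring. C4 is the carbonyl carbon. C1 is the one ring carbon with four single bonds, and as drawn it is a stereocentre.

What stands next to what? The methoxy-bearing C1 has two ring neighbours: the carbonyl carbon C4 on one side and the methyl-bearing C2 on the other. The oxygen of the methoxy group is bonded directly to C1, while the carbonyl oxygen sits on C4, so the bond between C1 and C4 joins the two carbons that carry oxygen.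

Which bonds change? C4-C1 breaks. C4-C3 rises to a double bond. C2-C1 rises to a double bond. C3-C2 drops to a single bond. Nothing forms between atoms that were unbonded in the reactant, and all of these changes lie within the same four carbons.

What is new in the product? The ring is gone, and an open chain takes its place. C4 now bears two double bonds, one to its oxygen and one to C3, which makes the ketene unit. C1 has lost its stereocentre and bears its methoxy group on the new double bond to C2, with the methoxy and methyl groups drawn trans across that bond.

Both barriers count from the reactant at its lowest located minimum, at B3LYP-D3(BJ)/def2-SVP, with geometries and harmonic frequencies of that level, as an ideal gas at 298.15 K and 1 atm; in this class one molecule passes through the saddle point. Added here are the changes in zero-point energy and thermal enthalpy and the entropy term, which is minus the temperature times the change in entropy. 35.8 kcal/mol in electronic energy, 33.3 kcal/mol in free energy: a correction of -2.5 kcal/mol. The entropy term alone comes to -0.5 kcal/mol: a single molecule keeps its translation and nearly all its rotation on the way to the saddle point. 606 reactions counted for the class: a median correction of -1.8 kcal/mol, four in five between -2.4 kcal/mol and -1.3 kcal/mol; here it lies under that range. Among these reactions a correction of -1.8 kcal/mol brought the electronic barrier to the one in free energy, within a margin of 0.6 kcal/mol, in at least four cases in five. For this reaction the median correction gives 34.0 kcal/mol, the computed barrier 33.3 kcal/mol: a gap of 0.7 kcal/mol, outside the margin.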